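`C[C:3](C)=[C:8]=O.CC(=O)[C:2]#[CH:6]`

Question: which bonds change between the labelled atoms of this ketene and this alkyne, how high is the barrier of the step, and what is to be allowed for on a next step of its kind?

Two methyl groups sit on C3 of the ketene `C[C:3](C)=[C:8]=O`, and C8 next to it carries the oxygen; an acetyl group sits on C2 of the alkyne `CC(=O)[C:2]#[CH:6]`, and C6 at the other end bears one hydrogen. The product as drawn is `CC(=O)[C:2]1=[CH:6][C:3](C)(C)[C:8]1=O`. The step drawn here, read from left to right, is a [2+2] cycloaddition of a ketene with an alkyne to a cyclobutenone.

In the ketene, C3 and C8 are joined by a double bond, and C8 carries a second double bond, to its oxygen. In the alkyne, C2 and C6 are joined by a triple bond. Two bonds form between the molecules. C3-C6 is a new bond from the carbon with the two methyl groups to the carbon with the hydrogen. C8-C2 is a new bond from the carbonyl carbon of the ketene to the carbon with the acetyl group. Of the two ways of pairing the ends, this is the one drawn. C3-C8 drops to a single bond, and the C2-C6 triple bond becomes a double bond. No bond breaks outright, and the carbon-oxygen double bond at C8 is drawn on both sides of the arrow, as are the methyl groups and the acetyl group.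

New in the product is a four-membered ring of carbon atoms, running C2, C6, C3, C8. C3 now bears its two methyl groups and two ring bonds, C8 is a ring ketone carbon, and C2 and C6 carry the double bond of the ring, with the acetyl group on C2 and the hydrogen on C6.

Gas phase, electronic energies, barriers from the separated molecules; the geometries come from B3LYP-D3(BJ)/def2-SVP. Between B3LYP-D3(BJ)/def2-SVP and ωB97M-V/def2-TZVP this step's barrier moves by +6.8 kcal/mol: from 20.4 kcal/mol to 27.2 kcal/mol. Over 70 steps of the class, computed alike, that change has a median of +6.7 kcal/mol; its middle eight tenths run from +5.8 kcal/mol to +8.1 kcal/mol: this step lies inside that span. What to allow for on a next step of this class computed alike: 1.4 kcal/mol around the barrier at B3LYP-D3(BJ)/def2-SVP with the class's median added, as in eight of ten or more of these steps. On this step itself 20.4 kcal/mol with the median added gives 27.1 kcal/mol, 0.1 kcal/mol from the 27.2 kcal/mol at ωB97M-V/def2-TZVP: within that allowance; with nothing added the two barriers lie 6.8 kcal/mol apart; this step is itself among the 70 steps counted.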